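`[H]/N=[C:1](/[NH2:9])[CH2:7]C(C)(N)N`

On the amidine carbon C1 of the reactant sit three groups: a doubly bonded imine nitrogen carrying one hydrogen, the singly bonded amino nitrogen N9 carrying two hydrogens, one of them H9, and the methylene carbon C7; the reaction as drawn is `[H]/N=[C:1](/[NH2:9])[CH2:7]C(C)(N)N>>CC(N)(N)[CH3:7].N=[C:1]=[NH:9]`. By its class are meant the steps of two public data sets, computed anew, that share its pattern of bonds formed, broken and changed in order between the same elements. C7 is also joined to a saturated carbon with no hydrogen on it, which bears a methyl group and two amino groups. The reactant thus holds four nitrogens, two on C1 and two on that saturated carbon. No atom in any of the three species carries a formal charge as drawn. That saturated carbon and its three substituents take part in no bond change, and the double bond from C1 to the imine nitrogen is drawn in the reactant and in the product alike. One molecule gives two. The C7-C1 bond breaks, which severs the carbon skeleton at the amidine carbon. The N9-H9 bond breaks as well, and H9 ends on C7 in a new C7-H9 bond. C1-N9 rises to a double bond. At the saddle point the reacting atoms C1, N9, H9 and C7 form a ring of four atoms. Of the two products, `CC([CH3:7])(N)N` is a geminal diamine, in which C7 now bears three hydrogens as a methyl group; `N=[C:1]=[NH:9]` is carbodiimide, in which C1 bears no hydrogen and stands between two doubly bonded nitrogens. Read in reverse, the step adds a carbon-hydrogen bond of the diamine across one carbon-nitrogen double bond of carbodiimide. Gas phase, electronic energies, barriers from the minimum at the reactant end of the path; the geometries come from B3LYP-D3(BJ)/def2-SVP. +0.7 kcal/mol: by so much this step's barrier moves from M06-2X/def2-TZVP, 98.6 kcal/mol, to ωB97M-V/def2-TZVP, 99.3 kcal/mol. The class's own record, 175 steps computed alike: a median move of -0.5 kcal/mol, eight of ten from -2.0 kcal/mol to +0.7 kcal/mol: this step lies at the upper edge of that span. A small median move, -0.5 kcal/mol: what counts on a next step of this class computed alike is the allowance, 1.5 kcal/mol around the barrier at M06-2X/def2-TZVP with the median added: it held in eight of ten or more of these steps. For this step too the sum came within the allowance: 98.1 kcal/mol, 1.2 kcal/mol from its barrier at ωB97M-V/def2-TZVP; without the median added the miss is 0.7 kcal/mol; this step is one of the 175 steps counted.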